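Reading `[CH3:8][OH:7].COC(OC)C(C)(C)[CH:1]=[O:9]>>[CH2:8]=[O:7].COC(OC)C(C)(C)[CH2:1][OH:9]` from left to right, the bonds to make are H8-C1 and H7-O9, and the bonds to break are H8-C8 and O7-H7. The step drawn here, read from left to right, is an uncatalysed transfer of two hydrogens from an alcohol to a carbonyl group.

As a synthetic chemist, I start by sorting out who is who. The alcohol is methanol, `[CH3:8][OH:7]`. Its carbon, C8, carries three hydrogens, and H8 is the one that moves. Its oxygen, O7, carries H7. C8 bears nothing but hydrogens and O7, and O7 bears nothing but C8 and H7. This partner has no substituent to speak of.

The carbonyl partner is the aldehyde `COC(OC)C(C)(C)[CH:1]=[O:9]`, with C1 as the aldehyde carbon and O9 as its oxygen. C1 carries one hydrogen of its own and one carbon neighbour. That neighbour is a quaternary carbon bearing two methyl groups and an acetal carbon. The acetal carbon has one hydrogen and two methoxy groups. So the reacting carbon of the aldehyde stands directly beside a fully substituted centre, and the acetal sits one carbon further out.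

Now the moves. H8 travels between two carbons, from C8 to C1, and H7 travels between two oxygens, from O7 to O9, in the same step. On the methanol side, C8-O7 rises to a double bond, which leaves formaldehyde, `[CH2:8]=[O:7]`, with C8 keeping its two other hydrogens. On the aldehyde side, C1-O9 drops to a single bond, which gives the primary alcohol `COC(OC)C(C)(C)[CH2:1][OH:9]`. There C1 carries the former H8 beside its original hydrogen, and O9 carries the former H7.

The rest of the drawing stays as it was: the two methoxy groups, the acetal hydrogen and the two methyl groups appear unchanged on the right. At the bench I read the whole thing as a swap: one alcohol and one aldehyde go in, and a different alcohol and a different aldehyde come out. Methanol is oxidised and the acetal aldehyde is reduced, with no third molecule in the drawing.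

A bond's progress is the share made of its change in Wiberg bond order from end to end of the path; the energies, electronic, in the gas phase, at B3LYP-D3(BJ)/def2-SVP, count from the complex of the two partners. The barrier comes to 29.5 kcal/mol, the reaction energy to +6.2 kcal/mol. The saddle point has H8-C1 at 1.34 Å (bond order 0.47), H7-O9 at 1.19 Å (bond order 0.44), H8-C8 at 1.35 Å (bond order 0.47) and O7-H7 at 1.20 Å (bond order 0.43). 51%: so far, on the mean, the four forming and breaking bonds have come at the saddle point; over 93 steps of the class, computed alike, the median is 51%, and the middle eight tenths run from 48% to 53%: this step lies inside that span. Of these steps the half with a reaction energy of +5.8 kcal/mol or under has its saddle points at a median of 50%, the other half at 52%: in this class the bonds have come less far at the saddle points of the less uphill steps; this step is of the more uphill half. Its class beside two others computed alike, in the order of their median reaction energies; each gives that median and the median of how far the bonds have come at the saddle points: 44 steps of the kind an uncatalysed four-centre hydrosilylation of a carbonyl group: -36.5 kcal/mol, 42%; 176 steps of the kind a 6 pi electrocyclic ring closure: -22.7 kcal/mol, 40%; this step's own class, 93 steps: +5.8 kcal/mol, 51%. Within 3 points of the median of this step's class: there lie eight of ten or more of its steps, and so much a next step of the class has to allow for; less far the less uphill that next step is.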